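Before any energy is trusted, look at what is drawn: `C[C:8]#[N+:4][CH2-:2].C/[CH:5]=[N:6]/c1ccccc1>>C[C:8]1=[N:4][CH2:2][N:6](c2ccccc2)[C@H:5]1C`. On the left, C8 carries a methyl group and is joined to N4, which bears a formal positive charge. C2, on the other side of N4, is a bare methylene end with a formal negative charge. In the second molecule, C5 carries a methyl group and one hydrogen, and N6 carries the phenyl group. Two bonds form, C8-C5 and C2-N6. C5-N6 drops to a single bond, and C8-N4 drops from a triple to a double bond. The product as drawn is a five-membered ring of C8, N4, C2, N6 and C5.

The step drawn here, read from left to right, is a 1,3-dipolar cycloaddition of a nitrile ylide to an imine.

The drawing gives no height for this step. The saddle point and the minima on both sides were optimised at B3LYP-D3(BJ)/def2-SVP, and every other level here is a single point on those geometries. Three things have to be known. How high is the barrier at the level of the geometry? Does the starting point of the count matter? What do the other levels give for the same structures?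

Unless the sentence names something else, read every energy as electronic energy at B3LYP-D3(BJ)/def2-SVP in the gas phase and every barrier as measured from the separated molecules. Start with the separated molecules: the calculation arrives at a 0.1 kcal/mol barrier above the separated molecules, in electronic energy at B3LYP-D3(BJ)/def2-SVP in the gas phase.

A sceptic asks next what happens on the way in. Do the two molecules pass through a complex, and what stands between it and the saddle point? The path holds a 6.9 kcal/mol barrier above the complex of the two partners, in electronic energy at B3LYP-D3(BJ)/def2-SVP in the gas phase. Counted from the complex of the two partners the barrier in electronic energy at B3LYP-D3(BJ)/def2-SVP in the gas phase is 6.8 kcal/mol higher than counted from the separated molecules. The depth of the complex is no sharp number here: in a double-zeta basis close partners borrow each other's basis functions, and that lowers both the complex and the transition state by a few kcal/mol against the separated molecules.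

Now the single points, taken one at a time. The first takes the dispersion term away and keeps the basis set, which yields a 9.1 kcal/mol barrier above the separated molecules, in electronic energy at B3LYP/def2-SVP//B3LYP-D3(BJ)/def2-SVP in the gas phase. The second brings another functional and a different basis set, and there the saddle point stands at a 2.7 kcal/mol barrier above the separated molecules, in electronic energy at ωB97X-D/6-311+G(d,p)//B3LYP-D3(BJ)/def2-SVP in the gas phase.

What of the two ends of the arrow? For the ring product against the two starting molecules, the level of the geometry brings a reaction energy that comes to -66.1 kcal/mol between the separate, relaxed molecules of the two sides, in electronic energy at B3LYP-D3(BJ)/def2-SVP in the gas phase. The first single point yields a reaction energy that comes to -57.5 kcal/mol between the separate, relaxed molecules of the two sides, in electronic energy at B3LYP/def2-SVP//B3LYP-D3(BJ)/def2-SVP in the gas phase. The second arrives at a reaction energy that comes to -71.1 kcal/mol between the separate, relaxed molecules of the two sides, in electronic energy at ωB97X-D/6-311+G(d,p)//B3LYP-D3(BJ)/def2-SVP in the gas phase.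

One question is left for the barrier: how far does each single point stand from the level of the geometry? At B3LYP-D3(BJ)/def2-SVP, in electronic energy, the D3(BJ) dispersion term lowers the barrier, counted from the separated molecules, by 9.0 kcal/mol. In electronic energy in the gas phase, the change from B3LYP-D3(BJ)/def2-SVP to ωB97X-D/6-311+G(d,p)//B3LYP-D3(BJ)/def2-SVP raises the barrier, counted from the separated molecules, by 2.6 kcal/mol.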